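Which bonds have to be made and broken in `O=[C:3]=[CH:1]F.C[CH:8]=[O:2]>>C[C@@H:8]1[C@@H:1](F)[C:3](=O)[O:2]1`? C1-C8 forms and C3-O2 forms, and these are the two new bonds of the step. C1-C3 drops to a single bond, and C8-O2 drops to a single bond.

As drawn, from left to right, this step is a [2+2] cycloaddition of a ketene with a carbonyl compound to a beta-lactone.

What are the two molecules that meet? The ketene `O=[C:3]=[CH:1]F` is an open chain of cumulated double bonds: an oxygen is double-bonded to C3, and C3 is double-bonded to C1. The carbonyl compound `C[CH:8]=[O:2]` is acetaldehyde, with a double bond between C8 and O2. Neither molecule carries a formal charge, and the product carries none either.

What does each reacting atom bear? C1 bears a fluorine and a hydrogen, and its one carbon neighbour in the ketene is C3. C3 bears no hydrogen: its two neighbours are C1 and the ketene oxygen. C8 bears a methyl group and a hydrogen. O2 bears no group at all, and its one neighbour in the aldehyde is C8. The new bond C1-C8 therefore joins the carbon with the fluorine to the carbon with the methyl group, and the new bond C3-O2 joins the central ketene carbon to the aldehyde oxygen. The double bond from C3 to the ketene oxygen stands on both sides of the arrow.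

What does the product look like? The structure `C[C@H:8]1[O:2][C:3](=O)[C@@H:1]1F` has a four-membered ring of three carbons and one oxygen, and it holds every atom of both starting molecules. Going round that ring, O2 is bonded to C3, C3 to C1, C1 to C8, and C8 back to O2. C3 is now a carbonyl carbon inside the ring, and together with O2 it makes up a cyclic ester. The fluorine on C1 stands next to that carbonyl carbon, and the methyl group on C8 stands next to O2. C1 and C8 each carry four different groups, and the product is drawn with both of these centres defined.

Counted from the complex of the two partners, the energies are electronic, at B3LYP-D3(BJ)/def2-SVP in the gas phase; how far a bond has come is measured by the share made of its change in Wiberg bond order from end to end of the path. 15.7 kcal/mol up to the saddle point, -35.9 kcal/mol from end to end of the path. The saddle point in numbers: C1-C8 2.48 Å (bond order 0.22) and C3-O2 1.75 Å (bond order 0.46).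

32%: so far, on the mean, the two forming bonds have come at the saddle point; over 342 steps of the class, computed alike, the median is 34%, and the middle eight tenths run from 29% to 41%: this step lies inside that span. These steps split at their median reaction energy, -30.7 kcal/mol: the more downhill half has its saddle points at a median of 32%, the other half at 36%: 4 points apart, the more downhill half the less far along, but step by step the tie is weak (a correlation of +0.33 between reaction energy and progress; under +0.50): in this class the two halves do not part clearly; this step is of the more downhill half. Beside two other classes computed alike, from the most downhill on, each with its median reaction energy and the median of how far the bonds have come at its saddle points: an addition of a singlet carbene to an alkyne (a cyclopropene forms), 45 steps: -66.8 kcal/mol, 26%; this step's class, 342 steps: -30.7 kcal/mol, 34%; a loss of dihydrogen from a five-membered ring (a 1,4-elimination across the ring), 128 steps: +10.1 kcal/mol, 47%. In this step's class the bonds have come within 7 points of the class's median in eight of ten or more of the steps: so much to allow for on a next step of the class.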